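Describe how this reaction runs along its path from the two reactants to the ring product: `FC(F)(F)[C:8]#[N+:1][O-:7].FC(F)(F)/[N:9]=[CH:5]/c1ccccc1>>FC(F)(F)[C:8]1=[N:1][O:7][C@H:5](c2ccccc2)[N:9]1C(F)(F)F`.

As drawn, from left to right, this step is a 1,3-dipolar cycloaddition of a nitrile oxide to an imine.

Start with the groups on the reacting atoms. In `FC(F)(F)[C:8]#[N+:1][O-:7]`, C8 carries a trifluoromethyl group and is joined by a triple bond to N1; N1 bears a formal positive charge and is bonded to O7, which bears a formal negative charge. In `FC(F)(F)/[N:9]=[CH:5]/c1ccccc1`, C5 carries a phenyl ring and one hydrogen and is joined by a double bond to N9, and N9 carries the second trifluoromethyl group. The drawn product `FC(F)(F)[C:8]1=[N:1][O:7][C@H:5](c2ccccc2)[N:9]1C(F)(F)F` joins C8 to N9 and O7 to C5. Two bonds form, C8-N9 and O7-C5. The ring they close has five members: C8, N1, O7, C5 and N9. In that ring C8 keeps its trifluoromethyl group and C5 its phenyl ring, with the second trifluoromethyl group now on the ring nitrogen N9. C8-N1 drops to a double bond, and N9-C5 drops to a single bond.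

Two matters stay open, and the structures alone leave both to the calculation. Numbers now enter under one convention: unless something else is named, an energy here is an electronic energy at B3LYP-D3(BJ)/def2-SVP in the gas phase, and a barrier is counted from the complex of the two partners. For the bonds, bond orders are Wiberg bond orders in the IAO basis.

Where does the transition state lie? The transition state comes at 28% of the stretch of the path in which the bonds change. The atoms to look at there are C8 and N9, then O7 and C5, the two pairs that the new bonds join: at 28% of the stretch of the path in which the bonds change the electronic energy at B3LYP-D3(BJ)/def2-SVP in the gas phase is 15.0 kcal/mol above the complex of the two partners, with C8-N9 at 1.99 Å (bond order 0.35), O7-C5 at 2.48 Å (0.17). The calculation puts the climb to this point at a 15.0 kcal/mol barrier in electronic energy above the complex of the two partners at B3LYP-D3(BJ)/def2-SVP in the gas phase, and right beside it stands a 17.1 kcal/mol barrier in electronic energy above the complex of the two partners at ωB97M-V/def2-TZVP//B3LYP-D3(BJ)/def2-SVP in the gas phase.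

How far have the bond changes come at this point? Judged by how far the bond changes have come at the transition state, 26% on average (under 40% early, over 60% late), the transition state is early; the per cent of the stretch says where it lies on the way, which is another measure. Which of the two new bonds has come further at the transition state? At the transition state, O7-C5 is less advanced than C8-N9.

And do C8-N9 and O7-C5 change together or one after the other? Along the path O7-C5 lags behind C8-N9. Taken bond by bond, C8-N9 is half changed at 36% of the stretch of the path in which the bonds change, and O7-C5 is half changed at 68% of that stretch. Along the path the bonds change in one stage.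

The atoms to look at next are again O7 and C5, with C8 and N9 beside them: at 75% of the stretch of the path in which the bonds change the electronic energy at B3LYP-D3(BJ)/def2-SVP in the gas phase is 8.3 kcal/mol below the complex of the two partners, with C8-N9 at 1.47 Å (bond order 0.94), O7-C5 at 1.94 Å (0.54). The point at 75% of that stretch is not the path's end: its energy stands 17.5 kcal/mol above the minimum at the product end of the path. The calculation gives the whole step a -25.8 kcal/mol reaction energy in electronic energy between the minima at the two ends of the path at B3LYP-D3(BJ)/def2-SVP in the gas phase. With the geometries unchanged, a better level, ωB97M-V/def2-TZVP, gives this step a reaction energy of -34.6 kcal/mol.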